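I start at the reactant end of the path, with the ketone `C[C:9]1=[C:5](CC#N)[CH2:6][C:1](=[O:4])[CH2:3]1` as drawn, and I read it the way I read any structure on a reaction scheme: atom by atom. The ring has five atoms. C1 is the carbonyl carbon, double-bonded to O4, and it stands between two methylene carbons, C3 and C6. Across the ring, C9 and C5 share a carbon-carbon double bond. C9 carries a methyl group, and C5 carries a methylene with a cyano group on it. With the reacting atoms labelled, the step is drawn as `C[C:9]1=[C:5](CC#N)[CH2:6][C:1](=[O:4])[CH2:3]1>>C[C:9]([C:5](CC#N)=[CH2:6])=[CH2:3].[C-:1]#[O+:4]`. As drawn, from left to right, this step is a cheletropic loss of carbon monoxide from a cyclic ketone to a diene.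

Now compare the two sides of that drawing. C1 and O4 leave the ring as carbon monoxide, and the other four ring carbons remain as an open chain. The methyl group stays on C9, and the arm with the cyano group stays on C5. C6-C1 breaks and C3-C1 breaks. C6-C5 rises to a double bond, C9-C3 rises to a double bond, and C5-C9 drops to a single bond. C1-O4 goes from the double bond of the ketone to the triple bond of carbon monoxide. C3 and C6 are the two methylene ends of the diene on the right.

So the job comes down to two ring bonds on one carbon, and anyone planning this step wants three things from the calculation. Bond orders are Wiberg bond orders in the IAO basis. Do C6-C1 and C3-C1 change together or one after the other? Where along the path does the transition state lie? And how high is the barrier? What follows is electronic energy at B3LYP-D3(BJ)/def2-SVP in the gas phase wherever nothing else is named, with each barrier counted from the minimum at the reactant end of the path.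

The atoms to watch are C1 and its two ring neighbours: at 1% of the stretch of the path in which the bonds change the electronic energy at B3LYP-D3(BJ)/def2-SVP in the gas phase is 19.6 kcal/mol above the minimum at the reactant end of the path, with C6-C1 at 1.59 Å (bond order 0.91), C3-C1 at 1.58 Å (0.91).

Next, go to the top of the climb. The transition state comes at 51% of the stretch of the path in which the bonds change. Judged by how far the bond changes have come, the transition state is central. The calculation gives a barrier in electronic energy above the minimum at the reactant end of the path at B3LYP-D3(BJ)/def2-SVP in the gas phase that comes to 55.9 kcal/mol. Beside it stands a barrier in electronic energy above the minimum at the reactant end of the path at ωB97M-V/def2-TZVP//B3LYP-D3(BJ)/def2-SVP in the gas phase that comes to 58.0 kcal/mol.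

Now the two ring bonds, taken one against the other. C6-C1 is half changed at 46% of the stretch of the path in which the bonds change, and C3-C1 is half changed at 47% of that stretch. As for their order, along the path C6-C1 and C3-C1 change together.

Then look past the saddle point, at the same carbon and the same two methylene neighbours, with the carbon monoxide unit on its way out of the ring: at 74% of the stretch of the path in which the bonds change the electronic energy at B3LYP-D3(BJ)/def2-SVP in the gas phase is 48.6 kcal/mol above the minimum at the reactant end of the path, with C6-C1 at 2.38 Å (bond order 0.15), C3-C1 at 2.37 Å (0.16).

At 74% of that stretch the path is not yet at its end: the energy there lies 17.9 kcal/mol above the minimum at the product end of the path. The step has a reaction energy in electronic energy between the minima at the two ends of the path at B3LYP-D3(BJ)/def2-SVP in the gas phase that comes to 30.7 kcal/mol. On the same geometries the more reliable ωB97M-V/def2-TZVP gives this step a reaction energy of +25.8 kcal/mol.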